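Take the drawn reaction, `COC(=O)C[C:4]1=[C:2](C)[CH2:1][N:7]=[N:6][CH2:3]1>>COC(=O)C[C:4]([C:2](C)=[CH2:1])=[CH2:3].[N:7]#[N:6]`, and read the groups off it. C2 carries a methyl group. C4 carries a methylene that leads on to a methyl ester, so the ester carbon stands two bonds away from C4. The ester group therefore lies outside the ring, joined to it through that methylene. N6 and N7 bear no group. C1 and C3 are ring methylenes, each with its two hydrogens, and C1 is bonded to C2 while C3 is bonded to C4.

The step drawn here, read from left to right, is a retro-Diels-Alder loss of dinitrogen from a 3,6-dihydropyridazine to a diene.

The reactant `COC(=O)C[C:4]1=[C:2](C)[CH2:1][N:7]=[N:6][CH2:3]1` is a six-membered ring made of four carbons and two nitrogens, with one carbon-carbon double bond and one nitrogen-nitrogen double bond. Going round the ring, C2-C4 is the carbon-carbon double bond and N6-N7 is the nitrogen-nitrogen double bond, with C1 linking C2 to N7 on one side and C3 linking C4 to N6 on the other. Both carbons of the ring double bond bear a group, so C2 and C4 have no hydrogen on them. The two sides of the ring differ: the carbon of C1-N7 is bonded to the methyl-bearing C2, and the carbon of C3-N6 is bonded to C4, which bears the ester side chain.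

Two bonds break, C1-N7 and C3-N6. These are the two bonds that tie the nitrogens to the carbons, so both nitrogen atoms leave as one molecule, `[N:7]#[N:6]`, and N6-N7 rises to a triple bond. In the same step C1-C2 rises to a double bond, C4-C3 rises to a double bond, and C2-C4 drops to a single bond. The four carbons remain as an open chain in the order C1, C2, C4, C3. That chain is the diene `[CH2:1]=[C:2](C)[C:4](=[CH2:3])CC(=O)OC`: two double bonds joined by the single bond C2-C4, with methylene ends at C1 and C3. The methyl group stays on C2 and the ester side chain stays on C4, so both groups end up on the inner carbons of the diene. Every bond of the methyl group and of the side chain comes through the step as drawn in the reactant. One molecule goes in, and two come out: the open diene and dinitrogen.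

Counted from the minimum at the reactant end of the path, the energies are electronic, at B3LYP-D3(BJ)/def2-SVP in the gas phase; how far a bond has come is measured by the share made of its change in Wiberg bond order from end to end of the path. 11.8 kcal/mol up to the saddle point, -30.2 kcal/mol from end to end of the path. The saddle point has C1-N7 at 1.84 Å (bond order 0.58) and C3-N6 at 1.84 Å (bond order 0.58). The 274 steps of its class, computed alike, have a median of 38% for how far the two breaking bonds have come at the saddle point, and eight of ten lie between 35% and 41%; here it is 40% on the mean: this step lies at the upper edge of that span, within a point of its end. Of these steps the half with a reaction energy of -31.5 kcal/mol or under has its saddle points at a median of 38%, the other half at 39%: within a point of each other: in this class the two halves do not part; this step is of the less downhill half. Beside two other classes computed alike, from the most downhill on, each with its median reaction energy and the median of how far the bonds have come at its saddle points: this step's class, 274 steps: -31.5 kcal/mol, 38%; a [2+2] cycloaddition of two ketenes to a 4-alkylidene beta-lactone (the diketene type), 251 steps: -30.8 kcal/mol, 33%; a Cope rearrangement, 509 steps: -2.0 kcal/mol, 49%. Within 3 points of the median of this step's class: there lie eight of ten or more of its steps, and so much a next step of the class has to allow for. On the same geometries the more reliable ωB97M-V/def2-TZVP gives this step a reaction energy of -35.5 kcal/mol. At ωB97M-V/def2-TZVP the median reaction energy for this step's class would be about -36 kcal/mol in place of -31.5 kcal/mol.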